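Methyl member: `C[C:6]#[N+:5][S-:2].C[C:7](C)=[CH:3]CC#N>>C[C:6]1=[N:5][S:2][C:7](C)(C)[C@@H:3]1CC#N`. Cyanomethyl member: `N#CC[C:6]#[N+:5][S-:2].C[C:7](C)=[CH:3]CC#N>>C[C:7]1(C)[S:2][N:5]=[C:6](CC#N)[C@H:3]1CC#N`. The two reactions shown share their class: either one, taken from left to right as drawn, is a 1,3-dipolar cycloaddition of a nitrile sulfide to an alkene.

One change separates the two: the group on C6 is a methyl group in the methyl member and a cyanomethyl group in the cyanomethyl member. Note for later: each left-hand side holds two separate molecules. One is the nitrile sulfide, an open chain C6, N5, S2, with C6 triple-bonded to N5, a formal positive charge on N5 and a formal negative charge on S2. The other is the alkene, the same molecule in both members, with C7 double-bonded to C3. Each right-hand side holds one molecule, a five-membered ring with no formal charges. Its ring atoms, in order, are C6, N5, S2, C7 and C3. The two new bonds are C6-C3 and S2-C7. C3-C7 drops to a single bond. C6-N5, triple on the left, is double on the right. The varied group stands directly on C6 on both sides, so it is on an atom whose bonds change. In the cyanomethyl member, the methylene carbon is the atom bonded to C6, and the cyano group stands on that methylene.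

Both reaction energies are defined alike: the difference between the separate, relaxed molecules of the two sides, with the left-hand side subtracted; the four numbers rest on the structures optimised in the gas phase; the reaction energies compared are electronic ones, from the single level B3LYP-D3(BJ)/def2-SVP; lower means further towards the negative; at 1.0 kcal/mol or less apart, two reaction energies are too close to call. In the gas phase, -42.1 kcal/mol is computed as the reaction energy of the methyl member, -50.3 kcal/mol as that of the cyanomethyl member; the two differ by 8.2 kcal/mol, with the cyanomethyl member the lower. The methyl member has a reaction energy of -38.6 kcal/mol in a conductor-like polarizable continuum model of acetonitrile, the cyanomethyl member one of -46.0 kcal/mol; the difference comes to 7.4 kcal/mol, and the lower value belongs to the cyanomethyl member. On paper, the cyanomethyl member's reaction forwards and the methyl member's backwards add up to an exchange, whose energy is the cyanomethyl member's reaction energy less the methyl member's. The step from the gas phase to the conductor-like model of acetonitrile changes the reaction energy of the methyl member by +3.5 kcal/mol and that of the cyanomethyl member by +4.3 kcal/mol; the difference between the two changes by 0.8 kcal/mol, from -8.2 kcal/mol to -7.4 kcal/mol. For 1,131 pairs from 621 reactions of the class, the median sizes are 2.7 kcal/mol for the shift of a reaction energy and 0.8 kcal/mol for the change of a difference; in eight pairs out of ten the change stays at 1.6 kcal/mol or less; of 879 pairs with a lower member in the gas phase, that member is still the lower in the conductor-like model of acetonitrile in 811, the other one in 2, and the call is too close in 66; this pair was itself counted. On a further pair from this class, the difference in the gas phase is kept as the estimate in the conductor-like model of acetonitrile, with 1.6 kcal/mol either way covering eight cases out of ten; in 811 of the 879 ranked pairs the lower member stays the same; for a single reaction energy the median shift is 2.7 kcal/mol, two times the difference's 0.8 kcal/mol or more; the 1.6 kcal/mol reflects how the differences scatter, not how accurate the continuum model is. This pair: a change of 0.8 kcal/mol in the difference, within the 1.6 kcal/mol that covers eight pairs in ten; and the cyanomethyl member keeps the lower reaction energy from the gas phase to the conductor-like model of acetonitrile.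

How often such an estimate holds was counted on some computed cases of the class; for further cases it may hold less often.

The gas-phase reaction energies are better taken from ωB97M-V/def2-TZVP, which on the same geometries gives -48.9 kcal/mol for the methyl member and -57.8 kcal/mol for the cyanomethyl member.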